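`C/[CH:6]=[N+:8](/C)[O-:4].c1cc(C[C:3]#[CH:5])co1`

Let us read the board before anything else. C6 carries a methyl group and a hydrogen, and it is doubly bonded to N8, which carries the formal positive charge, a second methyl group and O4 with the formal negative charge. In the other partner, C5 is the terminal carbon of the triple bond and holds a hydrogen, while C3 holds a methylene group that links to a furan ring. The step as drawn is `C/[CH:6]=[N+:8](/C)[O-:4].c1cc(C[C:3]#[CH:5])co1>>C[C@H:6]1[N:8](C)[O:4][CH:5]=[C:3]1Cc1ccoc1`. The step drawn here, read from left to right, is a 1,3-dipolar cycloaddition of a nitrone to an alkyne. Two bonds form, C6-C3 and O4-C5, and C6-N8 drops to a single bond.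

The forecaster reasoned that neither partner carried a strong withdrawing or donating group to narrow the frontier orbital gap. It reasoned that the furan ring could not conjugate with the triple bond across the methylene group. It expected the bending of the alkyne to cost distortion energy. The forecaster concluded that the barrier should be in the range of plain unactivated partners. The forecaster expected the swap of the triple bond and the carbon-nitrogen double bond for two sigma bonds and a ring double bond to be strongly exothermic, and it thought the weak nitrogen-oxygen single bond would temper that.

Before we quote anything, we fix how to read it. Unless the sentence names something else, read every energy as electronic energy at ωB97M-V/def2-TZVP on geometries from B3LYP-D3(BJ)/def2-SVP in the gas phase and every barrier as measured from the separated molecules. The calculation gives a barrier of 14.5 kcal/mol at ωB97M-V/def2-TZVP//B3LYP-D3(BJ)/def2-SVP in the gas phase, in electronic energy, above the separated molecules. The blind forecast of 18.0 kcal/mol for the barrier in electronic energy above the separated molecules at ωB97M-V/def2-TZVP//B3LYP-D3(BJ)/def2-SVP in the gas phase lies 3.5 kcal/mol over the calculated value.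

Now we walk through the kinds of energy on this one saddle point. With zero-point energy included we reach a barrier of 16.0 kcal/mol at ωB97M-V/def2-TZVP//B3LYP-D3(BJ)/def2-SVP in the gas phase, in electronic energy with zero-point energy, above the separated molecules. Enthalpy brings a barrier of 15.4 kcal/mol at ωB97M-V/def2-TZVP//B3LYP-D3(BJ)/def2-SVP in the gas phase, in enthalpy, above the separated molecules. On the free-energy line we write a barrier of 29.1 kcal/mol at ωB97M-V/def2-TZVP//B3LYP-D3(BJ)/def2-SVP in the gas phase, in free energy (harmonic, 1 atm), above the separated molecules. The treatment of low modes after Grimme places each vibration's entropy between that of a harmonic oscillator and that of a free rotor, closer to the rotor the softer the vibration, while zero-point energy and enthalpy stay harmonic. That treatment gives a barrier of 29.8 kcal/mol at ωB97M-V/def2-TZVP//B3LYP-D3(BJ)/def2-SVP in the gas phase, in free energy (low modes after Grimme, 1 atm), above the separated molecules. Changing the standard state, we write a barrier of 27.2 kcal/mol at ωB97M-V/def2-TZVP//B3LYP-D3(BJ)/def2-SVP in the gas phase, in free energy (harmonic, 1 M), above the separated molecules and a barrier of 27.9 kcal/mol at ωB97M-V/def2-TZVP//B3LYP-D3(BJ)/def2-SVP in the gas phase, in free energy (low modes after Grimme, 1 M), above the separated molecules.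

Now the method changes. Level after level on the same structures (the saddle point and the minima on both sides, from B3LYP-D3(BJ)/def2-SVP), the barrier in electronic energy above the separated molecules in the gas phase reads 9.1 kcal/mol at B3LYP-D3(BJ)/def2-SVP, 8.2 kcal/mol at B3LYP-D3(BJ)/6-31G(d), 15.1 kcal/mol at ωB97X-D/6-311+G(d,p), 11.6 kcal/mol at ωB97X-D/def2-SVP and 14.5 kcal/mol at ωB97M-V/def2-TZVP. We take the comparisons one at a time. Set against B3LYP-D3(BJ)/def2-SVP, B3LYP-D3(BJ)/6-31G(d)//B3LYP-D3(BJ)/def2-SVP moves the barrier, counted from the separated molecules, by 0.9 kcal/mol: the two values count as about the same; both barriers are in electronic energy in the gas phase. Then, set against B3LYP-D3(BJ)/def2-SVP, ωB97X-D/def2-SVP//B3LYP-D3(BJ)/def2-SVP raises the barrier, counted from the separated molecules, by 2.5 kcal/mol; both barriers are in electronic energy in the gas phase. Next on the board, set against B3LYP-D3(BJ)/def2-SVP, ωB97X-D/6-311+G(d,p)//B3LYP-D3(BJ)/def2-SVP raises the barrier, counted from the separated molecules, by 6.0 kcal/mol; both barriers are in electronic energy in the gas phase.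

Last come the continuum media. Going from the gas phase to a conductor-like polarizable continuum model of toluene at B3LYP-D3(BJ)/def2-SVP, in electronic energy, raises the barrier, counted from the separated molecules, by 2.5 kcal/mol, and going from the gas phase to the SMD (solvation model based on density) continuum model of toluene at B3LYP-D3(BJ)/def2-SVP, in electronic energy, raises the barrier, counted from the separated molecules, by 2.8 kcal/mol. For the other solvent, going from the gas phase to a conductor-like polarizable continuum model of acetonitrile at B3LYP-D3(BJ)/def2-SVP, in electronic energy, raises the barrier, counted from the separated molecules, by 4.5 kcal/mol, and going from the gas phase to the SMD (solvation model based on density) continuum model of acetonitrile at B3LYP-D3(BJ)/def2-SVP, in electronic energy, raises the barrier, counted from the separated molecules, by 4.3 kcal/mol.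

Where does the step lead? The path closes with a reaction energy of -41.7 kcal/mol at ωB97M-V/def2-TZVP//B3LYP-D3(BJ)/def2-SVP in the gas phase, in electronic energy, between the minima at the two ends of the path. We note a reaction energy of -40.0 kcal/mol at B3LYP-D3(BJ)/def2-SVP in the gas phase, in electronic energy, between the minima at the two ends of the path. We also find a reaction energy of -49.0 kcal/mol at ωB97M-V/def2-TZVP//B3LYP-D3(BJ)/def2-SVP in the gas phase, in electronic energy, between the separate, relaxed molecules of the two sides. The blind forecast of -38.0 kcal/mol for the reaction energy in electronic energy between the separate, relaxed molecules of the two sides at ωB97M-V/def2-TZVP//B3LYP-D3(BJ)/def2-SVP in the gas phase lies 11.0 kcal/mol over the calculated value.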